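The forecaster judged the carbon bearing two fluorines to be an electrophilic carbene. The step in question is drawn as `[F:5][C:1][F:9].CC(C)(c1ccc(C#N)cc1)[C:8]#[CH:3]>>CC(C)(c1ccc(C#N)cc1)[C:8]1=[CH:3][C@@:1]1([F:5])[F:9]`. The step drawn here, read from left to right, is an addition of a singlet carbene to an alkyne (a cyclopropene forms). Partner A is `[F:5][C:1][F:9]`, which bears C1, F5 and F9, and partner B is `[CH:3]#[C:8]C(C)(C)c1ccc(C#N)cc1`, which bears C3 and C8. The drawn product has a three-membered ring of C1, C3 and C8, with a double bond between C3 and C8 and both fluorines still on C1. The two bonds that form are C1-C3 and C1-C8.

The forecaster reasoned that lone-pair donation from the fluorines into the empty orbital of C1 would stabilise the carbene and raise the barrier. That stabilisation was thought to keep the approach asymmetric. The two alkyne carbons differ as drawn: C3 carries a hydrogen, and C8 carries a carbon with two methyl groups and a para-cyanophenyl ring. The forecaster expected that substituent to shield C8 and to stabilise partial positive charge at that carbon. Both effects should draw C1 nearer to C3 and leave it at a greater distance from C8 at the transition state. The forecaster reasoned that trading a pi bond for two sigma bonds would release much energy, and it concluded that the transition state would come early. The forecaster guessed a value for the barrier on this same reasoning.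

The calculation starts from the same two structures. The path has a single stage. How high is that one climb? For the energies, what follows is electronic energy at ωB97M-V/def2-TZVP on geometries from B3LYP-D3(BJ)/def2-SVP in the gas phase wherever nothing else is named, with each barrier counted from the complex of the two partners. One figure for orientation is a barrier in electronic energy above the separated molecules at B3LYP-D3(BJ)/def2-SVP in the gas phase that comes to 3.7 kcal/mol. The figure of interest here is a barrier in electronic energy above the complex of the two partners at ωB97M-V/def2-TZVP//B3LYP-D3(BJ)/def2-SVP in the gas phase that comes to 14.7 kcal/mol. The blind forecast of 10.0 kcal/mol for the barrier in electronic energy above the complex of the two partners at ωB97M-V/def2-TZVP//B3LYP-D3(BJ)/def2-SVP in the gas phase lies 4.7 kcal/mol under the calculated value. Beyond the saddle point, the path ends with a -47.2 kcal/mol reaction energy in electronic energy between the minima at the two ends of the path at ωB97M-V/def2-TZVP//B3LYP-D3(BJ)/def2-SVP in the gas phase.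

Which distances does the optimised saddle point have? Its contact to the terminal carbon is a C1-C3 distance of 2.53 Å at the transition state. The forecast of 2.05 Å for C1-C3 is 0.48 Å shorter than the calculated value. Its contact to the substituted carbon is a C1-C8 distance of 1.95 Å. The forecast of 2.50 Å for C1-C8 is 0.55 Å longer than the calculated value. The closed ring has a C1-C3 distance of 1.45 Å at the product end of the path and a C1-C8 distance of 1.45 Å.

The orbitals of the two partners come next. The calculation places the HOMO of partner B at -7.2 eV at B3LYP-D3(BJ)/def2-SVP and the LUMO of partner A at -2.4 eV at B3LYP-D3(BJ)/def2-SVP. The gap from the HOMO of partner A to the LUMO of partner B at B3LYP-D3(BJ)/def2-SVP, 6.6 eV, is larger than the gap from the HOMO of partner B to the LUMO of partner A at B3LYP-D3(BJ)/def2-SVP, 4.8 eV. What does reshaping the partners cost? The electronic distortion energy of partner B at B3LYP-D3(BJ)/def2-SVP in the gas phase, 6.8 kcal/mol, is larger than that of partner A, 0.5 kcal/mol. Against this cost stands an electronic interaction energy of -3.7 kcal/mol between the two distorted partners at the transition state at B3LYP-D3(BJ)/def2-SVP in the gas phase.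

There remain the electrons and the bonds themselves. For these, by bond order is meant the Wiberg bond order in the IAO basis, by charge the IAO charge, at B3LYP-D3(BJ)/def2-SVP. Partner A has taken up 0.09 e of charge at the transition state, and partner B has given up 0.09 e of charge at the transition state. The saddle point carries a bond order of 0.35 for C1-C3 at the transition state and a bond order of 0.41 for C1-C8. The bonds already present in the partners stand at a bond order of 2.47 for C3-C8, a bond order of 1.06 for F5-C1 and a bond order of 1.06 for C1-F9. How far has each new bond come? C1-C3 has covered 33% of the way to its product bond order, and C1-C8 has covered 40% of the way to its product bond order. On average the two forming bonds stand at 37% of their change in bond order, with a synchronicity of 0.90 at the transition state. As for where the saddle point lies on the path, the blind forecast that the transition state would be early holds: the saddle point is early.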